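`FC(F)(F)c1ccc([C:6]2=[CH:8][C@H:5]3O[C@@H:4]2[CH:3]=[CH:7]3)cc1`

Which bonds have to be made and broken among C4, C5, C6 and C8 in `FC(F)(F)c1ccc([C:6]2=[CH:8][C@H:5]3O[C@@H:4]2[CH:3]=[CH:7]3)cc1>>FC(F)(F)c1ccc([C:6]#[CH:8])cc1.o1[cH:5][cH:7][cH:3][cH:4]1`?

As drawn, from left to right, this step is a retro-Diels-Alder loss of an alkyne from a 7-oxanorbornadiene to a furan.

Two bonds break, C5-C8 and C4-C6. The drawn reaction forms no bond between atoms that are unbonded in the reactant. Every other change is a change of order between atoms that are already neighbours.

How are these atoms held in the reactant? It is a bicycle with C4 and C5 as bridgeheads, and three bridges join them: the oxygen atom alone, the pair C6 and C8 joined by a double bond, and the pair C3 and C7 joined by a double bond. The six carbons C4, C6, C8, C5, C7 and C3 make a six-membered ring, and the oxygen bridge divides it into two five-membered rings.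

What sits at the reacting atoms? C4 and C5 each bear one hydrogen and the bridging oxygen. C3, C7 and C8 each bear one hydrogen. C6 bears no hydrogen; it carries a benzene ring with the trifluoromethyl group para to C6. C6 is bonded to C4, and C8 to C5, so the two breaking bonds differ as drawn: C4-C6 ends at the aryl-bearing carbon, C5-C8 at a carbon bearing hydrogen.

What becomes of the other bonds? C6-C8 rises to a triple bond, and this new alkyne has the aryl ring on C6 and hydrogen on C8. C5-C7 and C3-C4 each rise to a double bond, and C7-C3 drops to a single bond. The five-membered ring of oxygen, C4, C3, C7 and C5 stays closed and is now the furan. C4 and C5 are stereocentres in the reactant and are none in the furan.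

Gas phase, electronic energies, barriers from the reactant at its lowest located minimum; the geometries come from B3LYP-D3(BJ)/def2-SVP.

This step's barrier reads 34.1 kcal/mol at B3LYP/def2-SVP and 34.6 kcal/mol at B3LYP-D3(BJ)/def2-SVP, a move by +0.5 kcal/mol. In its class, 153 steps computed alike, the same change comes to -0.1 kcal/mol in the median and to between -0.5 kcal/mol and +0.7 kcal/mol in eight of ten: this step lies inside that span. The class's median move, -0.1 kcal/mol, is small: what counts on a next step of this class computed alike is the allowance: the barrier at B3LYP/def2-SVP with the median added came within 0.8 kcal/mol of the barrier at B3LYP-D3(BJ)/def2-SVP in eight of ten or more of these steps. For this step too the sum came within the allowance: 34.0 kcal/mol, 0.6 kcal/mol from its barrier at B3LYP-D3(BJ)/def2-SVP.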